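Look at the reactant `C[C@H:6]1CC/[C:4]1=[N:9]\[OH:3]` and read off what sits where. You have a four-membered carbon ring. C6 is a ring carbon that bears a methyl group and the hydrogen H6. Its ring neighbour C4 is double-bonded to N9, and N9 bears the hydroxyl group made of O3 and H3. The products are `C[C:6]1=[C:4]([N:9]=[O:3])CC1` and `[H][H]`.

Which bonds have to change? C6-H6 breaks and O3-H3 breaks, while H6-H3 forms. In the drawn structures C6-C4 rises to a double bond, C4-N9 drops to a single bond, and N9-O3 rises to a double bond. Count the reacting atoms H6, C6, C4, N9, O3 and H3, and you have a ring of six atoms at the transition state.

What would you say with the structures alone in front of you? The forecaster reasoned that H6 should leave with hydride-like character and H3 with proton-like character. It thought that no strong group would steady any charge, and that the methyl group would give only mild support. The forecaster argued that two strong bonds to hydrogen would be traded for one bond between the hydrogens and a pi bond inside the small ring, so it expected a costly step. The forecaster judged the bond from oxygen to hydrogen easier to loosen than the one from carbon, so it expected O3-H3 to be ahead of H6-H3. It expected the two hydrogens to be still well above their final distance.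

Bond orders (Wiberg, IAO basis) and IAO charges are ours, at B3LYP-D3(BJ)/def2-SVP on the geometries of the data set of Grambow, Pattanaik and Green, as is any energy named at that level. The saddle point and the energies at B97-D3/def2-mSVP are that set's own: electronic energies with zero-point energy in the gas phase, each side as the set optimised it, the molecules of a side together as one complex. The set checked that the motion of the imaginary mode fits the bonds that change, and it reports no path followed down from the saddle point.

How long are the three bonds at the saddle point? The calculation gives 1.06 Å for H6-H3 and 1.52 Å for C6-H6 and 1.27 Å for O3-H3 at the transition state. For reference, it gives a C6-H6 distance of 1.10 Å in the reactant and an O3-H3 distance of 0.98 Å. On the new bond: the blind forecast of 1.02 Å for H6-H3 at the transition state is 0.04 Å shorter than the calculated value and counts as a hit. On the hydroxyl bond: the forecast of 1.30 Å for O3-H3 is 0.03 Å longer than the calculated value and counts as a hit.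

How far has each bond come? By the calculated bond orders, O3-H3 stands at 41% of its change in bond order, and H6-H3 stands at 38% of its change in bond order. On these two bonds: the blind forecast that O3-H3 would be further along than H6-H3 at the transition state does not hold: at the transition state, O3-H3 and H6-H3 are about equally far along. For the third bond, C6-H6 stands at 54% of its change in bond order at the transition state. That puts C6-H6 ahead of O3-H3, so the forecaster's judgement that the bond from oxygen would loosen more easily is not borne out here. Where does that place the saddle point? By this count the three forming and breaking bonds have made 44% of their change in bond order on average, and the transition state is central.

What do the two hydrogens carry? The calculation puts 0.13 e on H6 in the reactant and 0.36 e on H3. At the saddle point it puts -0.03 e on H6 at the transition state and 0.17 e on H3.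

Now, how high is the climb? The calculation gives a barrier above the reactant that comes to 83.3 kcal/mol. On that height: the blind forecast of 65.0 kcal/mol for the barrier lies 18.3 kcal/mol under the calculated value. How do the two sides compare? The calculation gives a reaction energy of 30.3 kcal/mol. For the way back it gives a reverse barrier of 52.9 kcal/mol above the products' complex.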